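`C[C:3](=[O:2])[C:5](C(F)(F)F)=[C:10]=[O:8].C[C:6]#[CH:4]>>C[c:3]1[o:2][c:6](C)[cH:4][c:10](=[O:8])[c:5]1C(F)(F)F`

`C[C:3](=[O:2])[C:5](C(F)(F)F)=[C:10]=[O:8].CO[C:6]#[CH:4]>>CO[c:6]1[o:2][c:3](C)[c:5](C(F)(F)F)[c:10](=[O:8])[cH:4]1`

Each of the two reactions drawn here, read from left to right, is a [4+2] cycloaddition of an alpha-oxoketene with an alkyne to a 4H-pyran-4-one.

Same in the methyl member and the methoxy member: the oxoketene. In it, C5 carries a trifluoromethyl group, has a double bond to C10, and is singly bonded to the ketone carbon C3. C10 has a double bond to O8, and C3 has a methyl group and a double bond to O2. The alkyne is terminal in both, with a hydrogen on C4.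

Bond changes, same for both: two bonds form, O2-C6 and C10-C4. Nothing breaks outright. O2-C3 drops to a single bond, C5-C10 drops to a single bond, C3-C5 rises to a double bond, and the triple bond C6-C4 drops to a double bond.

The one change: C6 carries a methyl group in the methyl member and a methoxy group, attached through its oxygen, in the methoxy member. That puts the group directly on an atom that gains a bond.

Each product is a six-membered ring with one ring oxygen. Going round from O2: C3 with its methyl group, C5 with the trifluoromethyl group, C10 with O8, C4 with its hydrogen, C6 with the varied group.

No structure is optimised anew for either level: the geometries are those of B3LYP-D3(BJ)/def2-SVP; the barriers are given in electronic energy, in the gas phase; a gap is called only where it is larger than 1.0 kcal/mol; for either member a barrier is the height above the separated molecules.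

The barriers at B3LYP-D3(BJ)/def2-SVP are 12.0 kcal/mol for the methyl member and 2.9 kcal/mol for the methoxy member; the gap is 9.1 kcal/mol, and the lower barrier is the methoxy member's.

At B3LYP-D3(BJ)/def2-TZVP, the methyl member has a barrier of 15.3 kcal/mol and the methoxy member one of 6.1 kcal/mol; the gap is 9.2 kcal/mol, and the lower barrier is the methoxy member's.

With the change of level the methyl member's barrier moves by +3.3 kcal/mol and the methoxy member's by +3.2 kcal/mol; with its sign, as the methoxy member's barrier less the methyl member's, the gap reads -9.1 kcal/mol and then -9.2 kcal/mol: a move of 0.1 kcal/mol.

Over 301 counted pairs, made of 218 reactions of this class, a barrier's move has a median size of 3.6 kcal/mol, a gap's move one of 0.3 kcal/mol, and eight of ten gaps move by no more than 0.6 kcal/mol; of the 196 pairs whose gap is called at B3LYP-D3(BJ)/def2-SVP, the order at B3LYP-D3(BJ)/def2-TZVP is the same in 179, the reverse in none and too close to call in 17; the count takes in this pair too.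

When a further pair of the class is taken up, the gap at B3LYP-D3(BJ)/def2-SVP carries over to B3LYP-D3(BJ)/def2-TZVP as it is, within 0.6 kcal/mol in eight cases of ten; the barriers themselves move at least twice as far: 3.6 kcal/mol in the median against 0.3 kcal/mol; how true either level is lies outside these numbers.

The gap of this pair moves by 0.1 kcal/mol, which lies within the 0.6 kcal/mol that covers eight cases of ten; and the order stands: the lower barrier is the methoxy member's at B3LYP-D3(BJ)/def2-SVP and at B3LYP-D3(BJ)/def2-TZVP.

How often such an estimate holds was counted on some computed cases of the class; for further cases it may hold less often.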